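Start with the bonds that change. `[Pd+:4]<-1([CH2:2][CH2:5]c2ccc(CN3C(c4c(F)cccc4F)=NCC3)cc2)<-[P:3](c2ccccc2[P:6]1(C)C)(C)C>>[PdH+:4]<-1<-2(<-[CH2:2]=[CH:5]2c2ccc(CN3C(c4c(F)cccc4F)=NCC3)cc2)<-[P:3](c2c([P:6]1(C)C)cccc2)(C)C` By the drawing, Pd4-H5 forms, and C5-H5 breaks; C5 joins Pd4 as part of the bound alkene. What happens here is the loss of a beta hydrogen from a cationic palladium alkyl to the metal. An arrow in the drawing shows a ligand atom that lends electrons to the metal, and arrows from neighbouring carbons stand for one side-on hold. The neural network potential OrbMol v2 gave both geometries and energies. The ligands of Pd4 at the start include bis(dimethylphosphino)benzene. Its atoms P3 and P6 form a five-membered ring with Pd4 through the benzene backbone, and each phosphorus carries methyl groups. The remaining ligand is the alkyl chain through C2, and C5 bears a benzene ring. The far position of that ring holds a methylene tied to a nitrogen of a five-membered cyclic amidine, which in turn carries a difluorophenyl group. The drawing omits it, but at the start H5 and C5 are already held by Pd4, an agostic contact. The whole is a singly charged cation, treated without a counterion. On Pd4, C2 lies opposite P6 at the start and the former H5 opposite P3 at the end, and no rearranged form was computed.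

The forecaster saw the drawing, the kind of step and a note on the starting form, and no number. It reasoned that the start was already a held, side-on structure with a stretched C5-H5 bond, leaving little motion beyond H5 sliding onto Pd4 while C2 and C5 became a bound alkene, and so it looked for a small barrier, far under that of any elimination that first had to open a vacant site. It took the chelating diphosphine, with its methyl groups and rigid benzene backbone, to be a strong donor with little crowding and no need to rearrange, and it thought the positive charge made the metal electrophilic and firmed up the agostic hold at the start. It judged that the aryl group on C5 weakened the benzylic bond and conjugated with the forming alkene, easing saddle and product alike, while the distant amidine-bearing substituent hardly mattered. It disliked the product, where the hydride sat opposite a phosphorus and the alkene held only weakly to a cationic centre with limited back-donation, and it placed that form somewhat above the start. It pictured a late saddle lying near the product in energy, with Pd4-H5 almost a full hydride bond and C5-H5 largely broken.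

Now for the calculation, beginning with the atoms around the metal. Before the step C5-H5 is 1.20 Å, at the saddle point 1.66 Å. For C5-H5 at the saddle point the guess stood at 1.62 Å, 0.04 Å too short. Pd4-H5 passes from 1.59 Å at the transition state to 1.58 Å after the step. The forecast of 1.59 Å for Pd4-H5 in the transition state met the computed value. Pd4-C5 is 2.32 Å before the step and 2.28 Å at the transition state. Pd4-C2 stands at 2.15 Å in the transition state, against 2.04 Å before the step and 2.31 Å after the step. At the transition state C2-C5 stands at 1.41 Å; it is 1.49 Å before the step and 1.36 Å after the step. Pd4-P6 passes from 2.34 Å before the step to 2.28 Å at the saddle and to 2.23 Å after the step. At the saddle point Pd4-P3 measures 2.30 Å; it is 2.23 Å before the step and 2.34 Å after the step. OrbMol v2 imitates ωB97M-V/def2-TZVPD, and a small network trained at this level on similar steps corrected the electronic energies. The energies come next. The zero is the starting form, with gas-phase electronic energy. The calculation shows a climb of 3.4 kcal/mol to the saddle point. The path started from a single starting conformer. The guess for the barrier, 6.0 kcal/mol, lay 2.6 kcal/mol too high. Counted from the start, the final form is 1.1 kcal/mol lower. On end minus start the forecaster named 4.0 kcal/mol, which is 5.1 kcal/mol too high. The electronic energies include no zero-point energy, while a hydrogen moves in this step. Just this step of the cycle was computed.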